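Student: What would somebody guess for this methyl transfer from the structures alone, and what does the calculation give?

The forecaster's first thought was that a saturated methyl group would be a poor migrating group in a cyclic array. Let me set out the structures, so that you can see what it was looking at. The reactants are `O[CH:4]=[O:3]` and `C=C[CH:7]([NH2:8])[CH3:9]`; the products are `[H]/[N:8]=[CH:7]\C=C` and `O[CH:4]([OH:3])[CH3:9]`. Between these two pictures C4-C9 forms and O3-H8 forms, while C9-C7 breaks and H8-N8 breaks. The methyl carbon C9 is bonded to C7 in the reactant and to C4 in the product. The hydrogen H8 sits on N8 in the reactant and on O3 in the product. The reacting atoms form a ring of six atoms at the transition state.

Now to the reasoning. The forecaster argued that a methyl carbon would have to be partly bonded to two carbons at once, in a distorted geometry. It reasoned that carbon orbitals are directional where the orbital of a hydrogen is spherical. A very high barrier was therefore expected, above that of a step of the same shape in which a hydrogen moves. The forecaster thought that the substituents would help only somewhat. It expected the vinyl group on C7 to conjugate with the forming imine, and, probably mistakenly, it expected the hydroxyl group on C4 to make that carbon more receptive to the incoming methyl; π donation from a hydroxyl group makes a carbonyl carbon less electrophilic. The forecaster judged that the product pair would lie close in energy to the reactants. With a barrier dwarfing the reaction energy, the transition state should then be central. As to the geometry, the forecaster pictured the methyl group hanging between its two carbons, so that C9-C7 would be long. It also expected H8-N8 to be clearly stretched, with the hydrogen already moving toward O3.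

The RGD1 data set gives the saddle point and the energies: electronic energies at B3LYP-D3/TZVP in the gas phase, each side as the set optimised it, each molecule on its own. Ours, on the set's geometries, are the bond orders (Wiberg, IAO basis) and the IAO charges, at B3LYP-D3(BJ)/def2-SVP. The set assigned the saddle point to this reaction with a trained classifier, and it reports no path followed from it at a DFT level.

Take the carbon end of the ring to begin with. The optimised saddle point has C9-C7 at 2.56 Å at the transition state. On that distance, the forecast of 2.15 Å for C9-C7 was 0.41 Å too short. Its partner on the acid side appears as C4-C9 at 2.23 Å.

The hydrogen end comes next. There the same structure shows H8-N8 at 1.04 Å. The forecast of 1.30 Å for H8-N8 was 0.26 Å too long. The contact to the oxygen is given by O3-H8 at 1.65 Å.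

The bond orders describe the same picture in another currency. For the two breaking bonds, the bond order of H8-N8 at the transition state, 0.76, is larger than that of C9-C7, 0.27. For the two forming bonds, the bond order of O3-H8 at the transition state, 0.13, is smaller than that of C4-C9, 0.41. The two bonds that only change their order come out with a bond order of 1.45 for C7-N8 at the transition state and a bond order of 1.52 for C4-O3.

How far has each bond come at the saddle point? Among the carbon-carbon bonds, C9-C7 has made 73% of its change in bond order, and C4-C9 has made 41% of its change in bond order. For the bonds to hydrogen, H8-N8 has made 19% of its change in bond order, and O3-H8 has made 16% of its change in bond order. Over the whole ring, the four forming and breaking bonds have made 37% of their change in bond order on average. Regarding the place of the saddle point between the two sides, the blind forecast that the transition state would be central does not hold: the saddle point is early.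

That leaves the energies. The products stand at a reaction energy of 14.0 kcal/mol. At this level, for the separate molecules, that is further uphill than the forecaster's guess of products close in energy to the reactants. For the way back the data set has a reverse barrier of 47.2 kcal/mol above the separate products. In the forward direction the climb comes out as a 61.2 kcal/mol barrier above the separate reactants. As for its height, the blind forecast of 58.0 kcal/mol for the barrier was 3.2 kcal/mol too low.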